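`Fc1ccc(N2[CH2:8][CH:9]=[CH:4][CH2:5]2)cc1`

The reactant has a five-membered ring of one nitrogen and four carbons. The nitrogen carries a fluorophenyl group, with the fluorine para to it, and is bonded to the two methylene carbons C8 and C5. C8 has C9 as its other ring neighbour, C5 has C4, and C9 and C4 share the one double bond of the ring. H8 is bonded to C8 and H5 to C5, so both departing hydrogens stand on carbons next to the nitrogen. The step as drawn is `Fc1ccc(N2[CH2:8][CH:9]=[CH:4][CH2:5]2)cc1>>Fc1ccc(-n2[cH:8][cH:9][cH:4][cH:5]2)cc1.[H][H]`.

As drawn, from left to right, this step is a loss of dihydrogen from a five-membered ring (a 1,4-elimination across the ring).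

Read from the two sides, the H8-C8 and C5-H5 bonds break and the H8-H5 bond forms, which gives a molecule of dihydrogen. Within the ring, C9-C4 drops to a single bond, C8-C9 rises to a double bond, and so does C4-C5. The product is a pyrrole with the fluorophenyl group on its nitrogen.

The saddle point of this step and the minima on both sides were optimised at B3LYP-D3(BJ)/def2-SVP in the gas phase; every other level here is a single-point energy on those structures. How high is the saddle point above the reactant? How far does that barrier differ when the dispersion term is removed, and how far when the basis set changes? What energy separates the two sides at each level?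

What follows is electronic energy at B3LYP-D3(BJ)/def2-SVP in the gas phase, with each barrier counted from the reactant at its lowest located minimum, wherever nothing else is named. The dispersion term comes first: at B3LYP-D3(BJ)/def2-SVP, in electronic energy, the D3(BJ) dispersion term lowers the barrier, counted from the reactant at its lowest located minimum, by 1.7 kcal/mol. Turning to the basis set, set against B3LYP-D3(BJ)/def2-SVP, B3LYP-D3(BJ)/6-31G(d)//B3LYP-D3(BJ)/def2-SVP raises the barrier, counted from the reactant at its lowest located minimum, by 1.8 kcal/mol; both barriers are in electronic energy in the gas phase. For the barriers themselves, level after level on the same structures (the saddle point and the minima on both sides, from B3LYP-D3(BJ)/def2-SVP), the barrier in electronic energy above the reactant at its lowest located minimum in the gas phase reads 53.6 kcal/mol at B3LYP-D3(BJ)/def2-SVP, 55.3 kcal/mol at B3LYP/def2-SVP and 55.4 kcal/mol at B3LYP-D3(BJ)/6-31G(d).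

The two ends of the step, the reactant on one side and the pyrrole with dihydrogen on the other, remain to be set against each other. In the calculation, the step carries a reaction energy of 10.2 kcal/mol between the separate, relaxed molecules of the two sides, in electronic energy at B3LYP-D3(BJ)/def2-SVP in the gas phase. Next comes a reaction energy of 8.5 kcal/mol between the separate, relaxed molecules of the two sides, in electronic energy at B3LYP/def2-SVP//B3LYP-D3(BJ)/def2-SVP in the gas phase. Third in the same order stands a reaction energy of 10.7 kcal/mol between the separate, relaxed molecules of the two sides, in electronic energy at B3LYP-D3(BJ)/6-31G(d)//B3LYP-D3(BJ)/def2-SVP in the gas phase.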